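`CC[C:1](=O)[N:8](C)/[CH:4]=[N:2]/C(OC)OC`

Notes to self, drawing first. The carbonyl carbon C1 carries an ethyl group and its oxygen, and it is bonded to N8. N8 also bears a methyl group and is joined to C4, a carbon with one hydrogen. C4 is doubly bonded to N2, and N2 bears the dimethoxymethyl group. The step as drawn: `CC[C:1](=O)[N:8](C)/[CH:4]=[N:2]/C(OC)OC>>CC[C:1](=O)[N:2](C(OC)OC)/[CH:4]=[N:8]/C`. Reading across, C1-N2 forms and C1-N8 breaks. N8-C4 rises to a double bond and C4-N2 drops to a single bond. Methyl stays on N8 and the dimethoxymethyl group stays on N2.

The step drawn here, read from left to right, is a 1,3-shift of an acyl group between the two nitrogens of an amidine.

The forecaster pictured a concerted path through a cyclic arrangement of C1, N8, C4 and N2. The carbonyl carbon would turn roughly tetrahedral under attack from the lone pair of N2. The forecaster expected the cyclic saddle point to carry a real cost, and it expected the carbonyl to lose part of its amide conjugation. The forecaster reasoned that N2 should be a reasonably good nucleophile. It thought that departure from N8 should be easy because N8 sits in a delocalized amidine.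

The forecaster reasoned that the reaction energy would hang on which group sits on the amide nitrogen. It expected methyl on N8 in the reactant to let the lone pair delocalize well into the carbonyl. It argued that the dimethoxymethyl group on N2 in the product would withdraw electrons and weaken that delocalization. The forecaster expected the imine nitrogen of the product to gain a little from its methyl group, but it expected that gain to fall short. The forecaster concluded that the product should lie above the reactant.

Now the height of the saddle point. One note before any energy: unless the sentence names something else, read every energy as electronic energy at ωB97M-V/def2-TZVP on geometries from B3LYP-D3(BJ)/def2-SVP in the gas phase and every barrier as measured from the reactant at its lowest located minimum. The calculation finds a barrier of 39.4 kcal/mol in electronic energy above the reactant at its lowest located minimum at ωB97M-V/def2-TZVP//B3LYP-D3(BJ)/def2-SVP in the gas phase. The blind forecast of 30.0 kcal/mol for the barrier in electronic energy above the reactant at its lowest located minimum at ωB97M-V/def2-TZVP//B3LYP-D3(BJ)/def2-SVP in the gas phase was 9.4 kcal/mol too low.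

Next I keep the geometries and swap the method. With the saddle point and the minima on both sides kept as optimised at B3LYP-D3(BJ)/def2-SVP, the barrier in electronic energy above the reactant at its lowest located minimum in the gas phase comes to 37.9 kcal/mol at B3LYP-D3(BJ)/def2-SVP, 40.6 kcal/mol at M06-2X/6-31G(d), 38.0 kcal/mol at ωB97X-D/def2-SVP and 39.4 kcal/mol at ωB97M-V/def2-TZVP. Taking the geometry's own level as the reference, going from B3LYP-D3(BJ)/def2-SVP to M06-2X/6-31G(d)//B3LYP-D3(BJ)/def2-SVP, in electronic energy in the gas phase, raises the barrier, counted from the reactant at its lowest located minimum, by 2.7 kcal/mol. With the same reference, going from B3LYP-D3(BJ)/def2-SVP to ωB97X-D/def2-SVP//B3LYP-D3(BJ)/def2-SVP, in electronic energy in the gas phase, moves the barrier, counted from the reactant at its lowest located minimum, by 0.1 kcal/mol: the two values count as about the same.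

Continuum solvent comes last. Going from the gas phase to a conductor-like polarizable continuum model of acetonitrile at B3LYP-D3(BJ)/def2-SVP, in electronic energy, moves the barrier, counted from the reactant at its lowest located minimum, by 0.8 kcal/mol: the two values count as about the same. With the second model of that solvent, going from the gas phase to the SMD (solvation model based on density) continuum model of acetonitrile at B3LYP-D3(BJ)/def2-SVP, in electronic energy, moves the barrier, counted from the reactant at its lowest located minimum, by 0.6 kcal/mol: the two values count as about the same. Continuing with the other solvent, going from the gas phase to a conductor-like polarizable continuum model of toluene at B3LYP-D3(BJ)/def2-SVP, in electronic energy, moves the barrier, counted from the reactant at its lowest located minimum, by 0.4 kcal/mol: the two values count as about the same. And for its second model, going from the gas phase to the SMD (solvation model based on density) continuum model of toluene at B3LYP-D3(BJ)/def2-SVP, in electronic energy, moves the barrier, counted from the reactant at its lowest located minimum, by 0.6 kcal/mol: the two values count as about the same.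

Now where the step leads. The step has an 11.6 kcal/mol reaction energy in electronic energy between the minima at the two ends of the path at ωB97M-V/def2-TZVP//B3LYP-D3(BJ)/def2-SVP in the gas phase. It also has a 12.4 kcal/mol reaction energy in electronic energy between the minima at the two ends of the path at B3LYP-D3(BJ)/def2-SVP in the gas phase. The calculation adds a 2.8 kcal/mol reaction energy in electronic energy between the reactant and the product, each at its lowest located minimum at ωB97M-V/def2-TZVP//B3LYP-D3(BJ)/def2-SVP in the gas phase. The blind forecast of 3.0 kcal/mol for the reaction energy in electronic energy between the reactant and the product, each at its lowest located minimum at ωB97M-V/def2-TZVP//B3LYP-D3(BJ)/def2-SVP in the gas phase was 0.2 kcal/mol too high, which counts as a hit.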